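The bonds at issue in `C[C:4](=O)[N:7](C)O[CH:2]=[O:1]>>C[C:4](=O)[O:1][CH:2]1O[N:7]1C` are N7-C2 and C4-O1, which have to be made, and N7-C4, which has to be broken. Its class: steps of two public data sets, computed anew, in which bonds between the same elements form, break and change their order in the same pattern. The reactant, `C[C:4](=O)[N:7](C)O[CH:2]=[O:1]`, is an open chain that holds two carbonyl groups, one on each side of a nitrogen and its oxygen. N7 carries three substituents: a methyl group, the acetyl group through C4, and an unlabelled oxygen. That oxygen links N7 to the formyl group, whose carbon C2 bears one hydrogen and the doubly bonded O1. C4 is the acetyl carbon: it bears a methyl group and a doubly bonded oxygen of its own, and that carbonyl group is drawn unchanged on both sides of the arrow. The bond from N7 to the unlabelled oxygen and the bond from that oxygen to C2 are also drawn on both sides. Reactant and product are isomers, and neither structure carries a formal charge. Two bonds form and one breaks, and N7 thus exchanges one carbon partner for another: N7-C4 breaks and N7-C2 forms. The acetyl group moves from N7 to O1 as C4-O1 forms, and C2-O1 drops to a single bond, all in the same step. At the transition state the reacting atoms N7, C2, O1 and C4 form a ring of four atoms. New in the product, `C[C:4](=O)[O:1][CH:2]1O[N:7]1C`, is a three-membered ring of C2, N7 and the unlabelled oxygen. C2 now bears O1 and one hydrogen beside its two ring bonds, N7 bears its methyl group beside its two ring bonds, and O1 joins C2 to the acetyl group as an acetate ester.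
Barriers from the minimum at the reactant end of the path, in electronic energy, in the gas phase, on geometries optimised at B3LYP-D3(BJ)/def2-SVP. This step's barrier reads 59.6 kcal/mol at M06-2X/def2-TZVP and 58.6 kcal/mol at ωB97M-V/def2-TZVP, a move by -1.0 kcal/mol. In its class, 96 steps computed alike, the same change comes to -0.6 kcal/mol in the median and to between -2.4 kcal/mol and +0.5 kcal/mol in eight of ten: this step lies inside that span. For a next step of this class computed alike: add the class's median to the barrier at M06-2X/def2-TZVP and allow for 1.8 kcal/mol: in eight of ten or more of these steps the sum lay that near the barrier at ωB97M-V/def2-TZVP. On this step itself 59.6 kcal/mol with the median added gives 59.0 kcal/mol, 0.4 kcal/mol from the 58.6 kcal/mol at ωB97M-V/def2-TZVP: within that allowance; with nothing added the two barriers lie 1.0 kcal/mol apart; this step is one of the 96 steps counted.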